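`O=[C:5]1[CH2:2][C:4](c2ccncc2)=[C:1](Cl)[CH2:7][O:9]1>>O=[C:5]=[O:9].Cl[C:1]([C:4](c1ccncc1)=[CH2:2])=[CH2:7]`

`CO[C:4]1=[C:1](Cl)[CH2:7][O:9][C:5](=O)[CH2:2]1>>CO[C:4]([C:1](Cl)=[CH2:7])=[CH2:2].O=[C:5]=[O:9]`

One class holds both reactions shown: taken from left to right as drawn, either one is a retro-hetero-Diels-Alder loss of carbon dioxide from a 3,6-dihydro-2-pyranone to a diene.

One swap separates the two: C4 carries the 4-pyridyl group in the 4-pyridyl member and a methoxy group, bound through its oxygen, in the methoxy member. Left-hand side, in each member: one molecule, built on a six-membered ring of C1, C4, C2, C5, O9 and C7, with a double bond between C4 and C1 and a carbonyl oxygen on C5. Right-hand side, in each member: two molecules, carbon dioxide, made of C5, O9 and that carbonyl oxygen, and an open-chain diene running C2, C4, C1, C7. The bond changes are identical in both members. C2-C5 breaks and C7-O9 breaks, and the six-membered ring is gone. C2-C4 rises to a double bond, C1-C7 rises to a double bond and O9-C5 rises to a double bond. C4-C1 drops to a single bond. The changed group sits directly on an atom whose bonds change, on both sides. On the left, C4 is the ring carbon bonded to C2 and C1, and C2 is one end of the broken C2-C5. On the right, C4 is an inner carbon of the diene, with C2 as the methylene end beside it.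

Reactants and products keep the structures optimised at B3LYP-D3(BJ)/def2-SVP, at whichever level their energy is computed; one definition serves both members: right-hand side less left-hand side, taken between the separate, relaxed molecules of the two sides; two reaction energies within 1.0 kcal/mol of each other are too close to call; otherwise the more negative one is named as the lower; the reaction energies compared are electronic ones, for the gas phase.

The reaction energies at B3LYP-D3(BJ)/def2-SVP are 2.9 kcal/mol (the 4-pyridyl member) and -1.4 kcal/mol (the methoxy member), so that the methoxy member lies 4.3 kcal/mol lower.

The 4-pyridyl member has a reaction energy of -3.9 kcal/mol at B3LYP-D3(BJ)/def2-TZVP, the methoxy member one of -7.8 kcal/mol; the difference comes to 3.9 kcal/mol, and the lower value belongs to the methoxy member.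

Run the methoxy member's reaction forwards and the 4-pyridyl member's backwards, on paper: the energy of that exchange is the methoxy member's reaction energy less the 4-pyridyl member's.

As the level changes, the 4-pyridyl member's reaction energy shifts by -6.8 kcal/mol, the methoxy member's by -6.4 kcal/mol; that takes the difference from -4.3 kcal/mol to -3.9 kcal/mol: a change of 0.4 kcal/mol.

Within the class (387 counted pairs from 306 reactions), this change of level shifts a reaction energy by 6.6 kcal/mol and the difference within a pair by 0.3 kcal/mol, median sizes; in eight pairs out of ten the difference changes by at most 0.8 kcal/mol; ranking is possible at B3LYP-D3(BJ)/def2-SVP for 285 pairs: at B3LYP-D3(BJ)/def2-TZVP the ranking comes out the same in 259, opposite in none, too close to call in 26; this pair is part of that count.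

For a pair of the class that was not counted, take the difference at B3LYP-D3(BJ)/def2-TZVP to be its value at B3LYP-D3(BJ)/def2-SVP: within 0.8 kcal/mol of that value eight times out of ten; the lower member stays the lower in 259 of 285 pairs that can be ranked; one reaction energy alone shifts by 6.6 kcal/mol in the median, at least double the 0.3 kcal/mol of a difference; the counts compare one setting with the other and give no verdict on either level.

Held against that rule, this pair's difference changes by 0.4 kcal/mol, within the rule's 0.8 kcal/mol; and the methoxy member keeps the lower reaction energy from B3LYP-D3(BJ)/def2-SVP to B3LYP-D3(BJ)/def2-TZVP.

How often such an estimate holds was counted on some computed cases of the class; for further cases it may hold less often.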